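What happens to the atoms in this step, `C[C:3](=[O:2])[O:8][CH2:5][CH2:7]CCl>>C[C:3]([OH:2])=[O:8].ClC[CH:7]=[CH2:5]`, and which bonds change?

The bonds change in a ring of six atoms: O2, C3, O8, C5, C7 and H7, in that order round the ring. As drawn, from left to right, this step is an ester pyrolysis (syn elimination of an acid from a carboxylic or carbonic ester). On the left stands one molecule, the ester `C[C:3](=[O:2])[O:8][CH2:5][CH2:7]CCl`, with O2 as its carbonyl oxygen and O8 as the oxygen that links C3 to C5. On the right stand two molecules: acetic acid `C[C:3](=[O:8])[OH:2]` and allyl chloride `[CH2:5]=[CH:7]CCl`. New on the product side is the H7-O2 bond, with O2 now the hydroxyl oxygen of the acid. Gone are H7-C7, which held that hydrogen on the carbon chain, and C5-O8, which tied the chain to the acid part. C3-O2 drops to a single bond, O8-C3 rises to a double bond, and C7-C5 rises to a double bond. A methyl group stands on C3 and a chloromethyl group on C7. C5 carries two hydrogens, and C7 carries one besides H7.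

Throughout this class one molecule becomes two; both reaction energies are differences between the separate, relaxed molecules of the two sides, product side less reactant side; the geometries, the harmonic frequencies and the energies all come from one level, B3LYP-D3(BJ)/def2-SVP in the gas phase. The electronic reaction energy of this step, 22.4 kcal/mol, becomes 19.0 kcal/mol with zero-point energy: the correction amounts to -3.4 kcal/mol. Zero-point energy is what vibrations hold even at absolute zero; one molecule ends as two, so some vibrations have turned into free motion, and the product side holds less zero-point energy. Whatever the class, over 8,144 computed steps in which one molecule becomes two, the largest with 24 non-hydrogen atoms, the median correction is -3.8 kcal/mol, four in five from -5.0 kcal/mol to -2.4 kcal/mol; where no class is known, take 3.8 kcal/mol off the electronic reaction energy and keep a margin of 1.4 kcal/mol. Counting this class alone, 226 steps give a median correction of -3.0 kcal/mol, four in five between -3.5 kcal/mol and -2.4 kcal/mol; the step told here stands inside that range. To estimate the reaction energy with zero-point energy of a further step of this class, take 3.0 kcal/mol off its electronic reaction energy and allow 0.6 kcal/mol, that range's farthest reach from its median; the two margins come from how far the corrections scatter; the error of the level itself is in neither. For this step the count of molecules alone leads to 18.6 kcal/mol, the calculation to 19.0 kcal/mol: a gap of 0.4 kcal/mol, inside the count's margin of 1.4 kcal/mol. The class's rule yields 22.4 kcal/mol less 3.0 kcal/mol, that is 19.4 kcal/mol, and leaves 0.4 kcal/mol to the computed 19.0 kcal/mol: inside the class's margin of 0.6 kcal/mol; of the two rules neither lands nearer.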